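I start at the far end of the drawing. `O=C(C[S:10][c:9]1nc2cnc(Cl)[n:6][c:5]2[n:4]1-[c:2]1[cH:1]ccc2ccc[cH:3][c:8]21)Nc1ccc(C(F)(F)F)cc1` A trifluoromethyl group sits on a benzene ring. I step to the amide nitrogen on that ring, then the carbonyl carbon, then a methylene group, then S10. S10 sits on C9 of a five-membered ring. That ring holds N4 and C5, and it shares an edge with a six-membered ring carrying N6 and a chlorine. N4 is my last stop on this side. Across N4-C2 lies a naphthalene, and that bond is the moving part. No bond forms or breaks: this is a rotation about the bond between two aromatic rings, through the plane. Next to the axis, C8 belongs to a fused ring, C1 bears a hydrogen, C9 bears a sulfur substituent and C5 belongs to a fused ring. Going through the plane brings C9 past C1 and C5 past C8. The source of the geometries and energies is a neural network potential, OrbMol v2.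

The forecaster saw only the drawing and the motion. The forecaster took the ring planes at the start to be roughly perpendicular, which relieved both the sulfur and peri contacts, and judged conjugation between the rings too weak to pull them far from there. A tilt seemed likely, as the sulfur side and the nitrogen side were unequal. In the flat form, S10 met the ortho hydrogen H1 and N6 met the peri hydrogen H3, and the forecaster considered this the kinder planar pairing. N6 carried no hydrogen, which made its contact with H3 soft and even slightly attractive, and the five-membered ring splayed its substituents outward. The sulfur contact with H1 became the main cost, partly relieved by bending at C9 and N4, by S10 leaning away and by puckering of the naphthalene. The forecaster settled on a barrier that was substantial but well below that of a true locked biaryl.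

How do the rings sit along the path? The angle between the two ring planes reads 4° at the transition state, against about 85° in the first minimum and about 85° in the second minimum. The guess for the twist at the start, 80°, lay about 5° too narrow. I check the contacts next. At the transition state, where C9 meets C1, S10···H1 is down to 2.17 Å. At the transition state, where C5 meets C8, N6···H3 is down to 2.08 Å. The potential imitates ωB97M-V in def2-TZVPD. Now I look at the moving part itself. N4-C2 runs from 1.43 Å through 1.45 Å at the saddle point to 1.43 Å. The angle N4-C2-C1 is 120° in the first minimum, 117° at the saddle point and 119° in the second minimum. The torsion C9-N4-C2-C8 measures 173° at the saddle point.

What does the passage cost? The measure is gas-phase electronic energy, from the starting minimum, unless noted. I find a saddle point 27.9 kcal/mol above the start in electronic energy. One starting conformer lies behind the barrier. On the barrier in electronic energy the forecaster gave 14.0 kcal/mol, which is 13.9 kcal/mol too low. I also get a barrier of 28.4 kcal/mol in free energy at 298 K, low modes after Grimme. Counted from the start, the final form is 2.2 kcal/mol higher in electronic energy. In free energy at 298 K, end minus start is 1.3 kcal/mol. Only this passage was computed, not the one that brings C9 past C8.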